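What would anyone need to know first on seeing `[O:5]=[C:6]([NH2:2])[CH:4]1[CH2:3][CH2:1]1` set beside `[CH2:3]=[CH2:1]` and `[O:5]=[C:6]=[CH:4][NH2:2]`? The forecaster thought of a ring fragmentation joined to a shift of the amino group. It reasoned that C4 would be left short of two bonds unless the nitrogen came across from C6 to fill the gap. The forecaster judged that four bonds changing in one step should be demanding. It expected that the barrier would be very high even with the ring opened. The forecaster argued that the product side should be the poorer arrangement, and it concluded that the transition state should look like the products. The forecaster pictured the nitrogen bridging C6 and C4 through its lone pair, and it expected that the new bond would still be long while the old one would be stretched but largely kept.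

So much for the expectation. What do the drawn structures themselves require? In the reactant, C4 belongs to a three-membered ring with C3 and C1 and carries the amide carbon C6. In the products, N2-C4 forms, N2-C6 breaks, C4-C3 breaks and C4-C1 breaks. The pair C3 and C1 is drawn with a double bond on the product side, and C4-C6 also rises from a single to a double bond.

The first thing to ask of the saddle point is where the atoms stand. For the ring, the calculation gives C4-C3 measuring 1.52 Å in the reactant as the data set optimised it and C4-C1 measuring 1.52 Å. At the saddle point it gives 1.88 Å for N2-C4 and 1.51 Å for N2-C6 and 2.31 Å for C4-C3 and 2.62 Å for C4-C1 at the transition state. For reference on the nitrogen, the calculation has N2-C6 measuring 1.38 Å in the reactant as the data set optimised it, and on the other side N2-C4 measuring 1.45 Å in the products as the data set optimised them together.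

Distances alone do not say how much bonding remains, and a definition is needed for that: charges are IAO charges and bond orders are Wiberg bond orders in the IAO basis, at B3LYP-D3(BJ)/def2-SVP on the data set's geometries. For the two ring bonds the calculation gives a C4-C3 bond order of 0.19 at the transition state and a C4-C1 bond order of 0.14. For the nitrogen it gives an N2-C4 bond order of 0.50 and an N2-C6 bond order of 0.82. How far has each bond come? On the ring bonds: C4-C3 has made 80% of its change in bond order, and C4-C1 has made 85% of its change in bond order. On the nitrogen bonds: N2-C4 has made 48% of its change in bond order, and N2-C6 has made 35% of its change in bond order. Setting ring against nitrogen, C4-C3 is further along than N2-C4 at the transition state, and at the transition state, N2-C6 is less advanced than C4-C1. Over the whole set, the four forming and breaking bonds have made 62% of their change in bond order on average at the transition state. What of the ethylene pair? The calculation finds a C3-C1 bond order of 1.82. Does C4 show a change in charge? The calculation has C4 with a charge of -0.18 e in the reactant as the data set optimised it and then C4 with a charge of -0.28 e at the transition state.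

Now the height, and for that the convention has to be fixed: barriers are counted from the reactant as the data set optimised it; unless something else is named they are given in enthalpy, in the gas phase, at B97-D3/def2-mSVP. The energies at B97-D3/def2-mSVP are those of the data set of Grambow, Pattanaik and Green; the set checked that the motion of the imaginary mode fits the bonds that change and reports no path followed down from the saddle point; bond orders, charges and any energy named at B3LYP-D3(BJ)/def2-SVP are ours, on the data set's geometries. The calculation gives a barrier of 82.3 kcal/mol in enthalpy at B97-D3/def2-mSVP in the gas phase (above the reactant as the data set optimised it). Between the two sides it gives a reaction energy of 43.5 kcal/mol in enthalpy at B97-D3/def2-mSVP in the gas phase (between the two sides as the data set optimised them). For the way back it gives a reverse barrier of 38.8 kcal/mol in enthalpy at B97-D3/def2-mSVP in the gas phase (above the products as the data set optimised them together, as one complex).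

That leaves the verdicts, item by item. On the height: the blind forecast of 80.0 kcal/mol for the barrier in enthalpy at B97-D3/def2-mSVP in the gas phase (above the reactant as the data set optimised it) came out 2.3 kcal/mol too low. On the look of the saddle point: the blind forecast that the transition state would be late holds: this is a late transition state. On the new bond to nitrogen: the blind forecast of 1.95 Å for N2-C4 at the transition state came out 0.07 Å too long, which counts as a hit. On the old bond to nitrogen: the forecast of 1.50 Å for N2-C6 came out 0.01 Å too short, which counts as a hit.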